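The bonds to make and break in `C[N+:6](=[CH2:10])[C-:7](c1ccco1)[CH:5]=[C:4](C)[CH3:2]>>C[N:6]([CH3:10])/[C:7](c1ccco1)=[CH:5]\[C:4](C)=[CH2:2]` are H2-C10, which forms, and H2-C2, which breaks. H2 starts on C2, a methyl carbon on C4, and ends on C10, the methylene end on N6. Between these two carbons, C2-C4 rises to a double bond, C5-C7 rises to a double bond, C4-C5 drops to a single bond and N6-C10 drops to a single bond.

The group on C7 in this reactant is 2-furyl. The partner for comparison, `[CH2:10]=[N+:6](C)[C-:7]([CH:5]=[C:4](C)[CH3:2])CC`, carries ethyl on C7 and differs in nothing else. C7 holds neither H2-C10 nor H2-C2: it stands next to N6 and C5, two bonds from C10 and three from C2.

What has to be known? Does the swap at C7 touch the barrier at all, and in which direction? Does it reach H2-C10, H2-C2, or both? Any answer needs energies, and here the level is ωB97M-V/def2-TZVP//B3LYP-D3(BJ)/def2-SVP in the gas phase, energies are told in electronic energy and a barrier is measured from the reactant at its lowest located minimum, save where something else is named. In the calculation, from the ethyl member to the 2-furyl member the barrier in electronic energy above the reactant at its lowest located minimum at ωB97M-V/def2-TZVP//B3LYP-D3(BJ)/def2-SVP in the gas phase goes up by 1.7 kcal/mol, from 8.2 kcal/mol to 9.9 kcal/mol.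

That number alone leaves open how each transition state is built. For the structures, by bond order is meant the Wiberg bond order in the IAO basis, by charge the IAO charge, at B3LYP-D3(BJ)/def2-SVP. C10 is the reacting carbon nearer to the group, and the bond to test next is H2-C10. In the optimised structures, H2-C10 at the transition state of the ethyl member, 1.53 Å, is longer than that bond at the transition state of the 2-furyl member, 1.49 Å. What of the other end of the hydrogen's path, at C2? There, the two members are about the same in the H2-C2 distance, the charge on H2 and the charge on C2, all at the transition state. The charge on C10 still needs checking: the charge on C10 at the transition state of the 2-furyl member, -0.29 e, is more positive than that at the transition state of the ethyl member, -0.32 e.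

Are the two bonds changing evenly within each member? H2-C2 and H2-C10 are about equally far along at the transition state of the 2-furyl member, and H2-C2 and H2-C10 are about equally far along at the transition state of the ethyl member. Where on the path does the saddle point lie? The transition state is early in both members.

Where does the step end? The computed energies say that the reaction energy in electronic energy between the reactant and the product, each at its lowest located minimum at ωB97M-V/def2-TZVP//B3LYP-D3(BJ)/def2-SVP in the gas phase for the ethyl member, -25.0 kcal/mol, is lower than that for the 2-furyl member, -21.6 kcal/mol.

A sceptic's remaining question concerns the method behind these energies: how far does the barrier difference hang on it? The calculation also has it that the barrier in electronic energy above the reactant at its lowest located minimum at B3LYP-D3(BJ)/def2-SVP in the gas phase for the 2-furyl member, 7.3 kcal/mol, is higher than that for the ethyl member, 5.7 kcal/mol.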